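Start with what you can read off the drawing before anyone computes a thing. Here is the diazo partner, `CN(C)C(=O)[CH:6]=[N+:9]=[N-:5]`. Which groups sit at its reacting atoms? C6 carries one hydrogen and the dimethylamide group, joined through the carbonyl carbon, and it is bonded to N9, the central nitrogen with the formal plus charge. N5 at the far end bears the formal minus charge and has no substituent at all. Now the alkyne, `COC[C:4]#[CH:2]`. C2 is the bare terminal carbon, with one hydrogen. C4 carries the methoxymethyl group, and the ether oxygen stands one carbon away from the triple bond.

How can these two meet? C6 and N5 are the ends that bond, and C2 and C4 are the carbons on offer, which gives two pairings. One is the path called substituted carbon at carbon: `CN(C)C(=O)[CH:6]=[N+:9]=[N-:5].COC[C:4]#[CH:2]>>COC[C:4]1=[CH:2][N:5]=[N:9][C@@H:6]1C(=O)N(C)C`. Here C6-C4 forms and N5-C2 forms. The other is the path called substituted carbon at nitrogen: `CN(C)C(=O)[CH:6]=[N+:9]=[N-:5].COC[C:4]#[CH:2]>>COC[C:4]1=[CH:2][C@H:6](C(=O)N(C)C)[N:9]=[N:5]1`. Here C6-C2 forms and N5-C4 forms.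

What do the two have in common? In each product a ring of five atoms closes, made of C6, N9, N5, C2 and C4. C6-N9 drops to a single bond in both, and the triple bond between C2 and C4 ends up a double bond. The products differ in where the methoxymethyl group lands: on the ring carbon next to C6 in one, on the ring carbon next to N5 in the other.

Which pairing would you bet on from the structures alone? A blind forecaster reasoned that C6 would be the nucleophilic end of the dipole and that N5 would be the electrophilic end. It reasoned that the accepting orbital of the alkyne would have its larger coefficient on the bare carbon C2. The forecaster argued that this matching would pair C6 with C2 and N5 with C4. The forecaster thought that the dimethylamide group on C6 would also meet less hindrance beside bare C2 than beside the methoxymethyl arm on C4. The forecaster expected that the substituted carbon at nitrogen path would have the lower barrier.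

What follows is electronic energy at ωB97M-V/def2-TZVP on geometries from B3LYP-D3(BJ)/def2-SVP in the gas phase, with each barrier counted from the separated molecules, wherever nothing else is named. The blind forecast that the substituted carbon at nitrogen path would have the lower barrier does not hold: the barrier in electronic energy above the separated molecules at ωB97M-V/def2-TZVP//B3LYP-D3(BJ)/def2-SVP in the gas phase on the substituted carbon at nitrogen path, 18.8 kcal/mol, and that on the substituted carbon at carbon path, 18.3 kcal/mol, are about the same.

How far apart do those two barriers really stand? The barrier in electronic energy above the separated molecules at ωB97M-V/def2-TZVP//B3LYP-D3(BJ)/def2-SVP in the gas phase of the substituted carbon at carbon path and that of the substituted carbon at nitrogen path lie 0.5 kcal/mol apart, which counts as about the same. The substituted carbon at carbon path and the substituted carbon at nitrogen path lie too close to name a winner.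

Now walk each path to its transition state. Each has the reacting atoms in a ring of five atoms, and in each the amide carbonyl group is s-trans to the reacting C6-N9 double bond. By bond order is meant the Wiberg bond order in the IAO basis, at B3LYP-D3(BJ)/def2-SVP. With that settled, how far have the forming bonds come? Start with C6-C4 and N5-C2. C6-C4 stands at 31% of its change in bond order at the transition state of the substituted carbon at carbon path, and N5-C2 stands at 25% of its change in bond order. Then turn to C6-C2 and N5-C4. C6-C2 stands at 31% of its change in bond order at the transition state of the substituted carbon at nitrogen path, and N5-C4 stands at 22% of its change in bond order.

What about the two paths side by side, taking each pair of bonds as a whole? The mean share of their change in bond order that the two forming bonds have made at the transition state of the substituted carbon at nitrogen path, 27%, and that at the transition state of the substituted carbon at carbon path, 28%, are about the same. The transition state is early in both paths. And how evenly does each pair move? The synchronicity at the transition state of the substituted carbon at nitrogen path, 0.82, is smaller than that at the transition state of the substituted carbon at carbon path, 0.90.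

Turn now from the saddle points to the products. In the calculation, the reaction energy in electronic energy between the separate, relaxed molecules of the two sides at ωB97M-V/def2-TZVP//B3LYP-D3(BJ)/def2-SVP in the gas phase on the substituted carbon at nitrogen path, -51.9 kcal/mol, is higher than that on the substituted carbon at carbon path, -53.1 kcal/mol.

One more comparison closes the case. As computed, the barrier in electronic energy above the separated molecules at B3LYP-D3(BJ)/def2-SVP in the gas phase on the substituted carbon at carbon path, 12.7 kcal/mol, is lower than that on the substituted carbon at nitrogen path, 14.0 kcal/mol.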